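`C[S@:6](=[O:3])[C@@H:7]1C(=O)CCC[CH2:4]1`

Three bonds have to change hands in this step, and a fourth has to tighten while another loosens. H4-O3 forms, H4-C4 breaks and C7-S6 breaks, while C4-C7 rises to a double bond and S6-O3 drops to a single bond. The whole event is `C[S@:6](=[O:3])[C@@H:7]1C(=O)CCC[CH2:4]1>>C[S:6][OH:3].O=C1CCC[CH:4]=[CH:7]1`.

Look at the starting sulfoxide, `C[S@:6](=[O:3])[C@@H:7]1C(=O)CCC[CH2:4]1`. The sulfur atom S6 carries a methyl group and the oxygen O3, and it hangs on the ring carbon C7, which sits next to the ketone carbon. The neighbour of C7 on the other side is C4, and C4 holds the hydrogen H4. The oxygen O3 picks up that hydrogen and leaves along with the sulfur as `CSO`. What stays is the six-membered ring ketone `O=C1C=CCCC1`, now with its new double bond beside the carbonyl group.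

For someone planning an elimination like this, the useful figure is the height of the hill. A quoted barrier always belongs to some level of theory, though. How high is this one at the level where the structures were found? What do the other levels say for the same saddle point and the same minima on both sides? A word on bookkeeping comes ahead of any energy: unless something else is named, an energy here is an electronic energy at B3LYP-D3(BJ)/def2-SVP in the gas phase, and a barrier is counted from the reactant at its lowest located minimum.

Now to the hill itself: the barrier in electronic energy above the reactant at its lowest located minimum in the gas phase, always with the saddle point and the minima on both sides as optimised at B3LYP-D3(BJ)/def2-SVP, comes to 18.2 kcal/mol at B3LYP-D3(BJ)/def2-SVP, 18.8 kcal/mol at B3LYP/def2-SVP, 27.5 kcal/mol at M06-2X/6-311+G(d,p) and 25.0 kcal/mol at ωB97X-D/def2-SVP.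

The other thing worth asking is what the step costs or returns once the two fragments have separated. At the geometry's own level the result is a 7.4 kcal/mol reaction energy in electronic energy between the separate, relaxed molecules of the two sides at B3LYP-D3(BJ)/def2-SVP in the gas phase. The next level yields a 0.2 kcal/mol reaction energy in electronic energy between the separate, relaxed molecules of the two sides at B3LYP/def2-SVP//B3LYP-D3(BJ)/def2-SVP in the gas phase. Then comes a 6.0 kcal/mol reaction energy in electronic energy between the separate, relaxed molecules of the two sides at M06-2X/6-311+G(d,p)//B3LYP-D3(BJ)/def2-SVP in the gas phase. The list of levels closes with an 8.0 kcal/mol reaction energy in electronic energy between the separate, relaxed molecules of the two sides at ωB97X-D/def2-SVP//B3LYP-D3(BJ)/def2-SVP in the gas phase.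

What remains is the distance of each barrier from the one at the geometry's own level, in the same order of levels. In electronic energy in the gas phase, the change from B3LYP-D3(BJ)/def2-SVP to B3LYP/def2-SVP//B3LYP-D3(BJ)/def2-SVP moves the barrier, counted from the reactant at its lowest located minimum, by 0.5 kcal/mol, which counts as about the same. In electronic energy in the gas phase, the change from B3LYP-D3(BJ)/def2-SVP to M06-2X/6-311+G(d,p)//B3LYP-D3(BJ)/def2-SVP raises the barrier, counted from the reactant at its lowest located minimum, by 9.3 kcal/mol. In electronic energy in the gas phase, the change from B3LYP-D3(BJ)/def2-SVP to ωB97X-D/def2-SVP//B3LYP-D3(BJ)/def2-SVP raises the barrier, counted from the reactant at its lowest located minimum, by 6.7 kcal/mol. Outside that comparison, ωB97M-V/def2-TZVP, which benchmarks usually find more accurate, gives this step a barrier of 33.3 kcal/mol and a reaction energy of +14.6 kcal/mol on the same geometries.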